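`NC(=O)[C:6](=O)[CH2:4][CH2:7][CH2:5]N`

The bonds to be made and broken in this step all lie among C4, C5, C6 and C7: `NC(=O)[C:6](=O)[CH2:4][CH2:7][CH2:5]N>>[CH2:4]=[CH2:7].NC(=O)[C:6](=O)[CH2:5]N`. The bonds that change in this step: a carbon-carbon bond forms, two carbon-carbon bonds break and a carbon-carbon single bond becomes a double bond; the members of its class, steps that start from one molecule, drawn from two public data sets and recomputed here, share this pattern. The sorting looks at the changing bonds and at which of them share an atom, at nothing beyond in the molecule; the members hold up to 10 non-hydrogen atoms.

The reactant is a single open chain of five carbons. One end of the chain is a primary amide carbon, bonded to the ketone carbon C6, which bears a doubly bonded oxygen. From C6 the chain runs through three methylene carbons, C4, C7 and C5 in that sequence. C4 and C7 bear two hydrogens each and have only carbon neighbours. C5 bears two hydrogens and a primary amino group, which closes the other end of the chain.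

C4-C6 breaks, which parts the ketone carbon from its methylene neighbour. C5-C7 breaks, which parts the carbon bearing the amino group from the middle methylene. C5-C6 forms between two carbons that stand three bonds apart in the reactant. C4-C7 rises to a double bond. At the saddle point the reacting atoms form a ring of four atoms, linked C4 to C6, C6 to C5, C5 to C7 and C7 to C4.

Two molecules result. One is ethene, whose carbons C4 and C7 bear two hydrogens each. The other is a chain of three carbons, in which the ketone carbon C6 now bears C5 and its amino group directly.

Measured from the minimum at the reactant end of the path, the two barriers share one level, B3LYP-D3(BJ)/def2-SVP, which also gave geometries and harmonic frequencies; the gas counts as ideal, 1 atm, 298.15 K; in this class one molecule passes through the saddle point. The Gibbs free energy of activation is the electronic barrier plus the changes in zero-point energy and thermal enthalpy, plus the entropy term, which is minus the temperature times the change in entropy. This step's barrier goes from 86.1 kcal/mol in electronic energy to 84.6 kcal/mol in free energy: by -1.5 kcal/mol. 406 steps counted for the class: a median correction of -2.1 kcal/mol, four in five between -3.5 kcal/mol and -1.0 kcal/mol; this step's correction lies inside that range. For a further step of the class: its electronic barrier less 2.1 kcal/mol, margin 1.4 kcal/mol: enough in at least four of five counted steps. What the median correction gives here, 84.0 kcal/mol, misses the computed 84.6 kcal/mol by 0.6 kcal/mol: inside the margin.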